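`CCO[C:5]1=[CH:4][C@@H:2]2O[C@H:6]1[CH:1]=[CH:3]2`

An ethoxy group sits on C5 in the step `CCO[C:5]1=[CH:4][C@@H:2]2O[C@H:6]1[CH:1]=[CH:3]2>>CCO[C:5]#[CH:4].o1[cH:2][cH:3][cH:1][cH:6]1`, and a bridging oxygen joins C2 to C6, the two ring carbons flanking the alkene C5-C4.

The step drawn here, read from left to right, is a retro-Diels-Alder loss of an alkyne from a 7-oxanorbornadiene to a furan.

What is each molecule? The reactant is a bicycle of seven ring atoms. Its six carbons form one ring, and the oxygen spans that ring. C2 and C6 are the bridgeheads, and two carbon bridges link them besides the oxygen: C4 with C5, and C3 with C1. Each of these bridges is drawn as a double bond. The product side holds two separate molecules: an alkyne made up of C5 and C4 with the ethoxy group, and furan, a five-membered ring of the oxygen, C2, C3, C1 and C6.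

Which bonds are gone, and which are new? C2-C4 and C6-C5 break, and no bond forms between atoms that were apart. C5-C4 rises to a triple bond. C3-C1 drops to a single bond. C2-C3 and C1-C6 gain double-bond character.

What else sits at the reacting atoms? C2, C6 and C4 each carry one hydrogen, and C5 carries none.

The two levels differ in how the energy is computed, not in the structures: the geometries are those of B3LYP-D3(BJ)/def2-SVP; electronic energies in the gas phase are used throughout; a reaction energy is the difference between the separate, relaxed molecules of the two sides. For this step the calculation gives a reaction energy of 20.2 kcal/mol at B3LYP-D3(BJ)/def2-SVP and of 15.9 kcal/mol at B3LYP-D3(BJ)/def2-TZVP: a shift of -4.3 kcal/mol. For this class (242 counted steps), shifts run from -6.1 kcal/mol to -3.8 kcal/mol in eight cases of ten, with a median of -4.5 kcal/mol; this step, one of those counted, lies inside that span. Given a further step of the class, take 4.5 kcal/mol off the value at B3LYP-D3(BJ)/def2-SVP, and the result estimates that step's reaction energy at B3LYP-D3(BJ)/def2-TZVP, with a margin of 1.6 kcal/mol (how far that span reaches from its median); the margin is on the shift between the two levels alone, not on how accurate either level is. This step by the rule: 20.2 kcal/mol less 4.5 kcal/mol comes to 15.7 kcal/mol; at B3LYP-D3(BJ)/def2-TZVP the calculation gives 15.9 kcal/mol; the two values lie 0.2 kcal/mol apart, inside the margin. B3LYP-D3(BJ)/def2-TZVP puts this step's reaction energy too low: on the same geometries ωB97M-V/def2-TZVP gives +23.3 kcal/mol.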